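`O=[N+]([O-])c1ccc([C:4]#[N+:7][O-:3])cc1.CS[CH:1]=[CH2:6]`

Let us draw the ring of five atoms in which everything happens: C4, N7 and O3 from one molecule, C1 and C6 from the other. The three-atom piece belongs to `O=[N+]([O-])c1ccc([C:4]#[N+:7][O-:3])cc1`, where C4 is bonded to the nitrophenyl ring and drawn with a triple bond to N7, N7 carries the formal positive charge, and O3 at the end carries the negative one. The two-atom piece belongs to `CS[CH:1]=[CH2:6]`, where C1 bears the methylthio group and C6 is the plain methylene end.

Now we write the product next to them, `CS[C@@H:1]1[C:4](c2ccc([N+](=O)[O-])cc2)=[N:7][O:3][CH2:6]1`. We read the connections off the drawing. C4 is joined to C1, the carbon with the sulfur substituent. O3 is joined to C6. That gives two new bonds: C4-C1 forms and O3-C6 forms. Inside the partners, C4-N7 drops to a double bond, and C1-C6 drops to a single bond. The product ring holds five atoms, and C1 in it is a stereocentre.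

What is open, then? How long are the two new contacts where the bond changes start, and what does the energy stand at there? Where on the path does the transition state lie? How high is it? And where do the atoms and the energy stand at the product end?

We need two conventions on the board. For the energies: unless something else is named, an energy here is an electronic energy at B3LYP-D3(BJ)/def2-SVP in the gas phase, and a barrier is counted from the complex of the two partners. For the bonds: by bond order is meant the Wiberg bond order in the IAO basis, by charge the IAO charge.

We start at the reactant end and look at the two gaps across the ring, carbon to carbon on one side and oxygen to carbon on the other. In the calculation, 2% into the stretch of the path in which the bonds change, the electronic energy at B3LYP-D3(BJ)/def2-SVP in the gas phase stands at 12.4 kcal/mol above the complex of the two partners; C4-C1 is 2.60 Å long (bond order 0.05), O3-C6 is 2.56 Å long (0.05).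

Next we want the top of the profile, and here we ask where it lies. Along this coordinate the transition state comes at 35% of the stretch of the path in which the bonds change. By the same measure, judged by how far the bond changes have come, the transition state is early.

How far along the stretch is each new bond at its own midpoint? For the carbon-carbon contact, C4-C1 is half changed at 49% of the stretch of the path in which the bonds change. For the oxygen-carbon contact, O3-C6 is half changed at 54% of that stretch. As for the form of the profile, the path runs in one stage.

Now the height. The optimised saddle point stands for a 19.6 kcal/mol barrier in electronic energy above the complex of the two partners at B3LYP-D3(BJ)/def2-SVP in the gas phase. On the same geometry, the second method yields a 22.2 kcal/mol barrier in electronic energy above the complex of the two partners at ωB97M-V/def2-TZVP//B3LYP-D3(BJ)/def2-SVP in the gas phase.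

Let us walk on to the product end and look once again at the same two contacts, now as ring bonds of the heterocycle, and at the energy that goes with them. Computed there, 98% into the stretch of the path in which the bonds change, the electronic energy at B3LYP-D3(BJ)/def2-SVP in the gas phase stands at 24.2 kcal/mol below the complex of the two partners; C4-C1 is 1.60 Å long (bond order 0.95), O3-C6 is 1.61 Å long (0.85).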